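`C[C:9](C)([S@@+:2](c1ccc(C#N)cc1)[CH2-:5])[CH3:1]>>N#Cc1ccc([S:2][CH3:5])cc1.C[C:9](C)=[CH2:1]`

`C[C:9](C)([S@+:2]([CH2-:5])[C:7](F)(F)F)[CH3:1]>>F[C:7](F)(F)[S:2][CH3:5].C[C:9](C)=[CH2:1]`

The two reactions drawn here belong to one class: read from left to right, each is an alpha',beta elimination of a free sulfonium ylide over five centres, the ylide carbon taking the beta hydrogen, giving an alkene and a sulfide.

Both the 4-cyanophenyl member and the trifluoromethyl member share one reacting core: a sulfur atom, S2, with a formal positive charge, bonded to a methylene carbon, C5, with a formal negative charge, and to C9, the central carbon of a tert-butyl group. C1 is one of the three methyl carbons on C9, and H1 is one of its hydrogens. In both reactions one bond forms and two break: H1-C5 forms, while H1-C1 and C9-S2 break. C1-C9 rises to a double bond. C5 ends as a neutral methyl carbon on S2, and S2 as the neutral sulfur of a sulfide. The one group that is changed is the third substituent on S2; it sits directly on that atom, which loses a bond. In the 4-cyanophenyl member it is a benzene ring joined to S2 through a ring carbon, with a cyano group at the para position. In the trifluoromethyl member it is a carbon, C7, bearing three fluorine atoms. The group stays on S2 in the products. These are isobutene in both reactions, with 4-cyanophenyl methyl sulfide from the 4-cyanophenyl member and trifluoromethyl methyl sulfide from the trifluoromethyl member.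

The numbers compared are electronic energies at B3LYP-D3(BJ)/def2-SVP; both media use one set of geometries, optimised in the gas phase; gaps of 1.0 kcal/mol or less are left uncalled; either member's barrier starts from the reactant at its lowest located minimum. In the gas phase the calculation gives 9.5 kcal/mol for the 4-cyanophenyl member and 10.7 kcal/mol for the trifluoromethyl member; the gap is 1.2 kcal/mol, and the lower barrier is the 4-cyanophenyl member's. For the 4-cyanophenyl member the barrier in a conductor-like polarizable continuum model of acetonitrile is 10.4 kcal/mol, for the trifluoromethyl member it is 12.0 kcal/mol; between the two lies a gap of 1.6 kcal/mol, the 4-cyanophenyl member being the lower. The barriers move by +0.9 kcal/mol for the 4-cyanophenyl member and by +1.3 kcal/mol for the trifluoromethyl member between the gas phase and the conductor-like model of acetonitrile; the gap between the two, counted as the trifluoromethyl member's barrier less the 4-cyanophenyl member's, changes from +1.2 kcal/mol to +1.6 kcal/mol, by 0.4 kcal/mol. Among 51 counted pairs that 49 reactions of the class form, a barrier's move has a median size of 1.2 kcal/mol, a gap's move one of 0.3 kcal/mol, and eight of ten gaps move by no more than 1.0 kcal/mol; where the gap is called in the gas phase, in 17 pairs, the order holds in the conductor-like model of acetonitrile in 14, turns in none and is too close to call in 3; this pair is one of those counted. Should a further pair of this class come up, the gap in the conductor-like model of acetonitrile is estimated as the gap in the gas phase, plus or minus 1.0 kcal/mol in eight cases of ten; a single barrier is another matter: its median move, 1.2 kcal/mol, is at least twice the gap's, 0.3 kcal/mol; the 1.0 kcal/mol comes from the spread of the gaps' moves and says nothing of the error of the continuum model. Worked on this pair: a move of 0.4 kcal/mol, within the allowance of 1.0 kcal/mol; the order of the two holds, with the 4-cyanophenyl member the lower in the gas phase as in the conductor-like model of acetonitrile.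

How often such an estimate holds was counted on some computed cases of the class; for further cases it may hold less often.

With the geometries unchanged, a better level, ωB97M-V/def2-TZVP, gives gas-phase barriers of 19.3 kcal/mol for the 4-cyanophenyl member and 20.0 kcal/mol for the trifluoromethyl member.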